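The fluoro member is drawn as `O=c1o[cH:6][cH:9][cH:2][cH:4]1.F[CH:5]=[CH2:8]>>O=C1O[C@@H:6]2[CH:9]=[CH:2][C@H:4]1[C@@H:5](F)[CH2:8]2`, and the cyclopropyl member as `O=c1o[cH:6][cH:9][cH:2][cH:4]1.C1CC1[CH:5]=[CH2:8]>>O=C1O[C@@H:6]2[CH:9]=[CH:2][C@H:4]1[C@@H:5](C1CC1)[CH2:8]2`.

Each of the two reactions drawn here, read from left to right, is a Diels-Alder reaction of a 2-pyrone with an alkene.

A single change separates the two structures: the group on C5 is a fluorine atom in the fluoro member and a cyclopropyl ring in the cyclopropyl member. The diene partner in both is the pyrone, a six-membered ring of five carbons and one oxygen. Its carbonyl carbon is bonded to the ring oxygen and to C4, and the ring oxygen is bonded to C6. The four carbons C4, C2, C9 and C6 make up the diene, with C4 and C6 as its ends. The alkene partner is fluoroethene in the fluoro member and vinylcyclopropane in the cyclopropyl member; its double bond joins C5 to C8, and C8 is a methylene end. In both reactions two bonds form, C4-C5 and C6-C8, and no bond breaks. C5-C8 drops to a single bond, C4-C2 and C9-C6 drop to single bonds, and C2-C9 rises to a double bond. The varied group stands on C5, a reacting atom that gains the new bond C4-C5. In each product, three two-atom bridges link the bridgehead carbons C4 and C6: the lactone bridge of carbonyl carbon and ring oxygen, the alkene bridge C2-C9, and the saturated bridge C5-C8.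

Every barrier below is an electronic energy at B3LYP-D3(BJ)/def2-SVP; each structure is the one optimised in the gas phase, with the solvent model added by a single-point calculation; either member's barrier starts from the separated molecules; which barrier is the lower is said only for gaps over 1.0 kcal/mol.

For the fluoro member the barrier in the gas phase is 17.5 kcal/mol, for the cyclopropyl member it is 16.4 kcal/mol; between the two lies a gap of 1.1 kcal/mol, the cyclopropyl member being the lower.

The fluoro member's barrier stands at 17.8 kcal/mol and the cyclopropyl member's at 16.5 kcal/mol in a conductor-like polarizable continuum model of acetonitrile: the two lie 1.3 kcal/mol apart, and the cyclopropyl member has the lower barrier.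

Between the gas phase and the conductor-like model of acetonitrile the two barriers move by +0.3 kcal/mol (the fluoro member) and +0.1 kcal/mol (the cyclopropyl member); the gap between the two, counted as the cyclopropyl member's barrier less the fluoro member's, changes from -1.1 kcal/mol to -1.3 kcal/mol, by 0.2 kcal/mol.

Over 183 counted pairs, made of 132 reactions of this class, a single barrier moves by a median of 0.6 kcal/mol, the gap of a pair by a median of 0.6 kcal/mol, signs left aside; eight of ten gaps stay within 1.2 kcal/mol; the order that is called in the gas phase, in 132 pairs, stands in the conductor-like model of acetonitrile in 114, is turned round in none and is too close to call in 18; this pair is one of those counted.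

If a further pair of this class is in question, the gap in the conductor-like model of acetonitrile is usually found within 1.2 kcal/mol of the gap in the gas phase; the barriers themselves move no further in this class: 0.6 kcal/mol in the median against 0.6 kcal/mol; how true the continuum model is lies outside these numbers.

With 0.2 kcal/mol, the move of this pair's gap lies within the allowance of 1.2 kcal/mol; the order of the two holds, with the cyclopropyl member the lower in the gas phase as in the conductor-like model of acetonitrile.

How often such an estimate holds was counted on some computed cases of the class; for further cases it may hold less often.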